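The bonds you have to make in `Fc1ccc(/[CH:4]=[S+:6]/[O-:2])cc1.FC(F)(F)[C:3]#[CH:7]>>Fc1ccc([C@@H:4]2[S:6][O:2][CH:7]=[C:3]2C(F)(F)F)cc1` are C4-C3 and O2-C7.

As drawn, from left to right, this step is a 1,3-dipolar cycloaddition of a sulfine (a thiocarbonyl oxide) to an alkyne.

Is anything drawn as broken outright? No, so turn to the bonds that the new links pay for. C4-S6, a double bond in the sulfine, drops to a single bond. C3-C7, a triple bond in the alkyne, becomes a double bond. O2-S6 is drawn as a single bond on both sides of the arrow, so the drawing gives you no change to read there.

What does each molecule bring? The left-hand molecule offers you a chain of three atoms: C4, S6 and O2. C4 carries one hydrogen and a para-fluorophenyl ring, S6 carries the formal positive charge, and O2, at the end of the chain, carries the formal negative charge. Its partner is a terminal alkyne: C7 carries a hydrogen, and C3 carries the trifluoromethyl group.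

Which end meets which? As drawn, C4 joins C3, the carbon with the trifluoromethyl group, and O2 joins C7, the carbon with the hydrogen. At the saddle point the reacting atoms C4, S6, O2, C7 and C3 form a ring of five atoms.

And what is new in the product? You get a five-membered ring of one sulfur, one oxygen and three carbons, with its double bond between C3 and C7. C4 is now a stereocentre, bearing its hydrogen, the aryl ring, S6 and C3. The formal charges on S6 and O2 are gone.

Geometries from B3LYP-D3(BJ)/def2-SVP; on them electronic energies in the gas phase, barriers from the separated molecules.

This step's barrier is 12.3 kcal/mol at B3LYP/def2-SVP and 4.2 kcal/mol at B3LYP-D3(BJ)/def2-SVP: it moves by -8.1 kcal/mol.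

Its class, 511 steps computed alike, has a median of -8.9 kcal/mol for that change, with eight of ten from -10.6 kcal/mol to -6.8 kcal/mol: this step lies inside that span.

What to allow for on a next step of this class computed alike: 2.1 kcal/mol around the barrier at B3LYP/def2-SVP with the class's median added, as in eight of ten or more of these steps.

For this step the sum is 3.4 kcal/mol and the barrier at B3LYP-D3(BJ)/def2-SVP 4.2 kcal/mol: 0.8 kcal/mol apart, within the allowance. Oxidised sulfur needs a larger basis than def2-SVP. B3LYP-D3(BJ)/def2-SVP puts this step's barrier too low: on the same geometries ωB97M-V/def2-TZVP gives 14.2 kcal/mol.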